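`C[N+:2](C)([CH2:1][C:5](N1CCCC1)=[CH2:6])[O-:4]`

Which bonds change when this amine oxide rearranges, and how high is the climb?

Let us go slowly and start with what sits around the reacting atoms. N2 carries two methyl groups, the negatively charged O4 and the methylene carbon C1, and it bears a positive formal charge. C1 is joined to C5, and C5 holds the pyrrolidine ring through its nitrogen and a double bond to the terminal methylene carbon C6. The step as drawn is `C[N+:2](C)([CH2:1][C:5](N1CCCC1)=[CH2:6])[O-:4]>>C[N:2](C)[O:4][CH2:6][C:5](N1CCCC1)=[CH2:1]`. As drawn, from left to right, this step is a [2,3]-Meisenheimer rearrangement of an allylic amine oxide.

Now compare the two sides. C6-O4 forms and C1-N2 breaks, C5-C1 rises to a double bond, and C6-C5 drops to a single bond. The product keeps the pyrrolidine ring on C5, and O4 now links C6 to N2. One word on terms: by bond order is meant the Wiberg bond order in the IAO basis, by charge the IAO charge, at B3LYP-D3(BJ)/def2-SVP.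

What could one foresee from the structures alone? The forecaster reasoned that the pyrrolidinyl group would make C6 electron-rich and, probably mistakenly, that this would make it ready for the incoming oxygen, which is itself nucleophilic and prefers an electron-poor carbon. The same group should also stabilize positive charge on the allyl fragment as C1-N2 loosens. The forecaster concluded that both effects would lower the barrier. The forecaster assumed that C1-N2 would be well stretched at the transition state and that C6-O4 would still be long. It concluded that C1-N2 would be further along than C6-O4.

Let us turn to the calculation and ask how the path runs. The path has a single stage, and the transition state is central. The saddle point has a single imaginary frequency of 208i cm-1. How long are the two reacting bonds there? The optimised structure has C6-O4 at 2.23 Å and C1-N2 at 2.26 Å at the transition state. The forecast of 2.05 Å for C6-O4 came out 0.18 Å too short. The forecast of 2.15 Å for C1-N2 came out 0.11 Å too short, which counts as a hit.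

Next, how far has each bond come? C1-N2 has covered 67% of the way to its product bond order, and C6-O4 has covered 30% of the way to its product bond order. The blind forecast that C1-N2 would be further along than C6-O4 at the transition state holds: C1-N2 is further along than C6-O4 at the transition state. Taking the sequence as a whole, along the path C1-N2 changes before C6-O4.

That leaves your second question, the height. Energies are given in electronic energy at ωB97M-V/def2-TZVP//B3LYP-D3(BJ)/def2-SVP in the gas phase and a barrier is counted from the reactant at its lowest located minimum, unless something else is named. The climb to the saddle point comes out as a 27.7 kcal/mol barrier in electronic energy above the reactant at its lowest located minimum at ωB97M-V/def2-TZVP//B3LYP-D3(BJ)/def2-SVP in the gas phase. The blind forecast of 18.0 kcal/mol for the barrier in electronic energy above the reactant at its lowest located minimum at ωB97M-V/def2-TZVP//B3LYP-D3(BJ)/def2-SVP in the gas phase came out 9.7 kcal/mol too low. Past the saddle point, the step closes with a reaction energy that comes to -13.5 kcal/mol in electronic energy between the reactant and the product, each at its lowest located minimum at ωB97M-V/def2-TZVP//B3LYP-D3(BJ)/def2-SVP in the gas phase.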